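As drawn, the reaction `O=C(c1ccc[c:7](-[c:5]2[n:6][o:8][c:2](=O)[o:4]2)c1)C(F)(F)F>>O=C(c1ccc[c:7]([N:6]=[C:5]=[O:4])c1)C(F)(F)F.O=[C:2]=[O:8]` has a benzene ring on the reacting atom C7, and a trifluoromethyl ketone sits on that benzene ring at the position meta to C7, with one unsubstituted ring carbon between the two. The step drawn here, read from left to right, is a loss of carbon dioxide from a dioxazolone to an isocyanate (the Lossen type). The reactant `O=C(c1ccc[c:7](-[c:5]2[n:6][o:8][c:2](=O)[o:4]2)c1)C(F)(F)F` carries a five-membered ring that runs through C5, N6, O8, C2 and O4, and a bond from O4 back to C5 closes it. C5 is the ring's link to the benzene ring: it bears C7, is double-bonded to N6 and is single-bonded to O4. N6 bears no substituent, and its two neighbours are C5 and O8. C2 lies between the two ring oxygens, O8 and O4, and also bears an unlabelled carbonyl oxygen. Three bonds break in this step: N6-O8 and C2-O4 within the five-membered ring, and C7-C5 between the two rings. One bond forms, C7-N6, which puts the nitrogen on the benzene carbon that held C5. C5-O4 rises to a double bond, and O8-C2 rises to a double bond. The two products are `[O:4]=[C:5]=[N:6][c:7]1cccc(C(=O)C(F)(F)F)c1`, in which C7 bears the chain N6, C5, O4 of the isocyanate, and `O=[C:2]=[O:8]`, in which C2 bears O8 and the unlabelled oxygen. The ketone carbonyl and the trifluoromethyl group are drawn the same on both sides. The geometries come from B3LYP-D3(BJ)/def2-SVP; the barriers, electronic energies in the gas phase, count from the reactant at its lowest located minimum. From B3LYP/def2-SVP to B3LYP-D3(BJ)/def2-SVP this step's barrier goes from 42.7 kcal/mol to 42.5 kcal/mol: by -0.2 kcal/mol. For that change the class's median is -0.3 kcal/mol over 213 steps computed alike; eight of ten lie between -0.6 kcal/mol and -0.2 kcal/mol; this step lies at the upper edge of that span. A small median move, -0.3 kcal/mol: what counts on a next step of this class computed alike is the allowance, 0.3 kcal/mol around the barrier at B3LYP/def2-SVP with the median added: it held in eight of ten or more of these steps. On this step itself 42.7 kcal/mol with the median added gives 42.4 kcal/mol, 0.1 kcal/mol from the 42.5 kcal/mol at B3LYP-D3(BJ)/def2-SVP: within that allowance; with nothing added the two barriers lie 0.2 kcal/mol apart; this step is one of the 213 steps counted.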